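Look at the reaction on the board: `C[C:8](C)=[CH:2][N:3]=[C:7]=N>>[H]/N=[C:7]1\[N:3]=[CH:2][C:8]1(C)C`. What sits on the reacting atoms? C8 carries two methyl groups and C2 one hydrogen; N3 links C2 to C7; and C7 bears a terminal nitrogen with one hydrogen on it.

The steps of one class all share one pattern of changing bonds between the same elements; in this step a carbon-carbon bond forms, a carbon-nitrogen single bond becomes a double bond, a carbon-carbon double bond becomes a single bond and a carbon-nitrogen double bond becomes a single bond; the members are steps that start from one molecule, taken from a public data set and computed anew. The sorting looks at the changing bonds and at which of them share an atom, at nothing beyond in the molecule; the members hold up to 10 non-hydrogen atoms.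

What, then, is the reactant? You have one open chain: a carbon-carbon double bond between C8 and C2, joined through N3 to a carbodiimide unit in which C7 holds two double bonds, one to N3 and one to the terminal nitrogen. Which atoms meet? The two ends of the stretch from C8 to C7 do, and C8-C7 forms. What happens to the double bonds along that stretch? C8-C2 drops to a single bond, C2-N3 rises to a double bond, and N3-C7 drops to a single bond. What is new in the product? A ring closes through C8, C2, N3 and C7; C8 now bears four carbon neighbours, and C7, as a ring member, holds its double bond outside the ring to the nitrogen with the hydrogen.

Both barriers are electronic energies in the gas phase, counted from the minimum at the reactant end of the path, on geometries from B3LYP-D3(BJ)/def2-SVP. From B3LYP/def2-SVP to B3LYP-D3(BJ)/def2-SVP this step's barrier goes from 50.4 kcal/mol to 49.8 kcal/mol: by -0.6 kcal/mol. Among the 289 steps of its class computed alike the median move is -0.3 kcal/mol; between -0.8 kcal/mol and +0.1 kcal/mol lie eight of ten: this step lies inside that span. A small median move, -0.3 kcal/mol: the allowance is what to mind; the barrier at B3LYP-D3(BJ)/def2-SVP of a next step computed alike is estimated by its barrier at B3LYP/def2-SVP with the class's median added, give or take 0.5 kcal/mol: of the steps counted, eight of ten or more bear that out. If nothing is added, this step's barrier at B3LYP/def2-SVP is 0.6 kcal/mol off the one at B3LYP-D3(BJ)/def2-SVP; the sum with the median, 50.1 kcal/mol, is 0.3 kcal/mol off, within the allowance. This step is itself among the 289 steps counted.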